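Start at the reactant end, with two separate molecules and nothing yet joined between them. One is nitrous oxide, `[N-:4]=[N+:7]=[O:2]`, a chain of three atoms: N4 at one tip, N7 in the middle, O2 at the other tip. As drawn, N4 carries the formal negative charge and N7 the formal positive charge, with a double bond on each side of N7. The other molecule is an aryl alkyne, `COc1cccc([C:5]#[CH:3])c1`: a benzene ring with a methoxy group and, meta to it, the triple bond C5-C3. C5 is the alkyne carbon joined to the ring; C3 is the terminal carbon and carries the hydrogen.

The step as drawn is `[N-:4]=[N+:7]=[O:2].COc1cccc([C:5]#[CH:3])c1>>COc1cccc(-[c:5]2[o:2][n:7][n:4][cH:3]2)c1`. As drawn, from left to right, this step is a 1,3-dipolar cycloaddition of nitrous oxide to an alkyne.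

The product `COc1cccc(-[c:5]2[cH:3][n:4][n:7][o:2]2)c1` holds a five-membered ring with one oxygen, two nitrogens and two carbons, and the benzene ring with its methoxy group hangs on one of those carbons. Going round that ring by labels, O2 is joined to N7, N7 to N4, N4 to C3, C3 to C5 and C5 back to O2. Two new bonds close it: O2-C5 and N4-C3. The hydrogen stays on C3, and every atom of both starting molecules ends up in the product. O2-N7, N7-N4 and C5-C3 stay joined, each now a link in the ring.

For what comes next, here the level is B3LYP-D3(BJ)/def2-SVP in the gas phase, energies are told in electronic energy and a barrier is measured from the complex of the two partners, save where something else is named. Bond orders are Wiberg bond orders in the IAO basis.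

The pairs to watch are N4 with C3 and O2 with C5, the atoms that end up bonded. On the climb, at 24% of the stretch of the path in which the bonds change, the electronic energy at B3LYP-D3(BJ)/def2-SVP in the gas phase is 26.6 kcal/mol above the complex of the two partners, with O2-C5 at 2.29 Å (bond order 0.18), N4-C3 at 2.07 Å (0.30). Where on the stretch does the transition state lie? 30% of the stretch of the path in which the bonds change lies before the transition state. How high does it stand? The calculation finds a 27.2 kcal/mol barrier at B3LYP-D3(BJ)/def2-SVP in the gas phase, in electronic energy, above the complex of the two partners. Beside that stands a 31.7 kcal/mol barrier at ωB97M-V/def2-TZVP//B3LYP-D3(BJ)/def2-SVP in the gas phase, in electronic energy, above the complex of the two partners.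

How far have the forming bonds come at that point? The two forming bonds have made 26% of their change in bond order at the transition state, on average: by that measure (under 40% early, over 60% late) it is early; where it lies on the way, in per cent of the stretch, is another measure. Do O2-C5 and N4-C3 change together or one after the other? Along the path O2-C5 lags behind N4-C3. In numbers, N4-C3 reaches half of its change at 44% of the stretch of the path in which the bonds change, and O2-C5 reaches half of its change at 61% of that stretch. The path runs in one stage.

Turn again to N4-C3 and O2-C5. On the other side of the transition state, at 76% of the stretch of the path in which the bonds change, the electronic energy at B3LYP-D3(BJ)/def2-SVP in the gas phase is 7.4 kcal/mol below the complex of the two partners, with O2-C5 at 1.76 Å (bond order 0.78), N4-C3 at 1.47 Å (1.09). From the point at 76% of that stretch the energy has 34.8 kcal/mol yet to fall to the minimum at the product end of the path. The calculation gives a reaction energy of -42.2 kcal/mol at B3LYP-D3(BJ)/def2-SVP in the gas phase, in electronic energy, between the minima at the two ends of the path.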